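Which bonds have to be made and which broken in the step `[CH2:9]=[S+:3][O-:6].C/[CH:5]=[CH:4]\C(F)(F)F>>C[C@H:5]1[CH2:9][S:3][O:6][C@H:4]1C(F)(F)F`, and what does each side of it hold?

As drawn, from left to right, this step is a 1,3-dipolar cycloaddition of a sulfine (a thiocarbonyl oxide) to an alkene.

C9-C5 forms, joining the methylene end of the sulfine to the alkene carbon that bears the methyl group. O6-C4 forms, joining the sulfine oxygen to the alkene carbon that bears the trifluoromethyl group. C9-S3 drops to a single bond, and C5-C4 drops to a single bond; no pair of bonded atoms is parted outright. The sulfine on the left is a chain of three atoms with S3 in the middle, double-bonded to C9, which carries two hydrogens, and singly bonded to O6; the drawing gives S3 a formal positive charge and O6 a formal negative charge. The other reactant is an open-chain alkene in which C5 and C4 each carry one hydrogen, with the methyl group on C5 and the trifluoromethyl group on C4 drawn cis. The single product is an uncharged five-membered ring of three carbons, one sulfur and one oxygen, running C5, C9, S3, O6, C4. C5 and C4 are stereocentres in that ring, each with a defined configuration as drawn.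

One set of geometries, optimised at B3LYP-D3(BJ)/def2-SVP, serves both levels; electronic energies in the gas phase are used throughout; reaction energies are differences between the separate, relaxed molecules of the two sides. This step's reaction energy reads -38.9 kcal/mol at B3LYP/def2-SVP and -45.8 kcal/mol at B3LYP-D3(BJ)/def2-SVP: a shift of -6.9 kcal/mol. Within the class, over 512 counted steps, the median shift is -9.6 kcal/mol and eight of ten fall between -11.6 kcal/mol and -7.4 kcal/mol; this step, one of those counted, lies over that span. Given a further step of the class, take 9.6 kcal/mol off the value at B3LYP/def2-SVP, and the result estimates its reaction energy at B3LYP-D3(BJ)/def2-SVP, with a margin of 2.2 kcal/mol, that span's farthest reach from its median; it is the shift's spread that the margin measures: how near either level comes to the true value is another matter. For this step the rule yields -38.9 kcal/mol less 9.6 kcal/mol, that is -48.5 kcal/mol, where B3LYP-D3(BJ)/def2-SVP gives -45.8 kcal/mol; the difference, 2.7 kcal/mol, is outside the margin. The def2-SVP basis is too small for the bonds of oxidised sulfur. With the geometries unchanged, a better level, ωB97M-V/def2-TZVP, gives this step a reaction energy of -35.3 kcal/mol.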